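`C=CC[N+:7](=[CH2:3])[O-:1].FC(F)(F)[CH:9]=[CH2:6]`

The bonds to make are C3-C6 and O1-C9, and you can read them off the reaction as drawn: `C=CC[N+:7](=[CH2:3])[O-:1].FC(F)(F)[CH:9]=[CH2:6]>>C=CC[N:7]1[CH2:3][CH2:6][C@@H:9](C(F)(F)F)[O:1]1`. What has to break? Nothing is drawn as breaking: C3-N7 drops to a single bond and C6-C9 drops to a single bond.

Take the partners one at a time, and keep your eye on the atoms that carry labels. The nitrone `C=CC[N+:7](=[CH2:3])[O-:1]` brings three of them in a row: O1 on N7, and N7 doubly bonded to C3, a methylene end. N7 is drawn with a positive formal charge and O1 with a negative one. N7 also carries the allyl group, which keeps its carbon-carbon double bond from one side of the arrow to the other. The other partner, `[CH2:6]=[CH:9]C(F)(F)F`, brings two carbons: C6, the methylene end of its double bond, and C9, which carries the trifluoromethyl group.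

Which end of that double bond goes where? You find the answer in the product as drawn, `C=CC[N:7]1[CH2:3][CH2:6][C@@H:9](C(F)(F)F)[O:1]1`. The new bond C3-C6 links the two methylene carbons, and the new bond O1-C9 ties the oxygen to the carbon bearing the trifluoromethyl group. Now walk round the ring of the product: N7, C3, C6, C9, O1 and back to N7. You have counted five ring atoms, with N7-O1 drawn as a single bond on both sides of the arrow. C9 now holds four different groups: O1, C6, a hydrogen and the trifluoromethyl group. What of the formal charges? In the product, N7 and O1 are both drawn neutral.

And between the two sides? All of this belongs to one step, and at its saddle point the reacting atoms form a ring of five atoms, in the endo arrangement. How high is that saddle point?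

No structure was relaxed in a solvent: each number there rests on single points at the gas-phase geometries and is set against the gas phase; energies are electronic, at B3LYP-D3(BJ)/def2-SVP, the barrier counted from the complex of the two partners; 0.5 kcal/mol or less counts as about the same. For this endo saddle point the calculation finds a barrier of 11.5 kcal/mol in the gas phase. The conductor-like model leaves the barrier unchanged to the tenth of a kcal/mol in acetonitrile and leaves it unchanged to the tenth of a kcal/mol in toluene: both count as about the same as in the gas phase. SMD lowers the barrier by 1.2 kcal/mol in acetonitrile and lowers it by 0.7 kcal/mol in toluene. Between the conductor-like model and SMD the barrier differs most for acetonitrile: by 1.2 kcal/mol, SMD's being the lower. Charges are IAO charges. The labelled atoms are O1, N7 and C3 of the nitrone and C6 and C9 of the alkene: C3-C6 forms, O1-C9 forms, C3-N7 drops to a single bond and C6-C9 drops to a single bond. At the transition state the labelled atoms bear 0.25 e less charge, signs aside, than at the reactant end of the path. Take 100 steps computed alike whose labelled atoms bear over 0.10 e less charge, signs aside, at the transition state: acetonitrile in the conductor-like model lowers the barrier in 31 of them, leaves it about the same in 38 and raises it in 31; this step is among the 38 with about the same barrier; in SMD acetonitrile lowers this step's barrier.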